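The case is the rearrangement `C=[N:1][CH:8](C)[CH:2](N)[O:9]C>>C=[N:1][CH:2](N)[CH:8](C)[O:9]C`. The steps classed with this one are steps that start from one molecule, taken from two public data sets and computed anew; they share one pattern of bonds with it: a carbon-nitrogen bond forms, a carbon-oxygen bond forms, a carbon-nitrogen bond breaks and a carbon-oxygen bond breaks. Membership goes by the changing bonds and by which of them share an atom, not by what else the molecule bears; the largest member has 9 non-hydrogen atoms.

C2-N1 and C8-O9 have to form, and C2-O9 and C8-N1 have to break. As drawn, the reactant is an open chain with no ring and with no formal charge on any atom. Its two reacting carbons, C2 and C8, are bonded to each other. C8 bears a methyl group and one hydrogen, and N1 is attached to it; N1 is the nitrogen of an imine, double-bonded to a terminal methylene carbon. C2 bears an amino group and one hydrogen, and O9 is attached to it; O9 is the oxygen of a methoxy group. Two heteroatoms, the amino nitrogen and O9, stand on C2, and one, N1, stands on C8. Each of the two carbons carries four different substituents, and the drawing gives no configuration at either. The product has C2-N1 and C8-O9 as its new bonds: C2 now bears the amino group and the imine nitrogen N1, and C8 now bears the methyl group and the methoxy oxygen O9. At the saddle point the reacting atoms N1, C2, O9 and C8 form a ring of four atoms.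

B3LYP-D3(BJ)/def2-SVP for energies, geometries and harmonic frequencies alike, an ideal gas at 298.15 K and 1 atm; in this class one molecule passes through the saddle point, and barriers count from the minimum at the reactant end of the path. A Gibbs free energy of activation adds to the electronic barrier the changes in zero-point energy, thermal enthalpy and, times minus the temperature, entropy. This step's barrier goes from 77.2 kcal/mol in electronic energy to 73.0 kcal/mol in free energy: by -4.2 kcal/mol. Taken alone the entropy term amounts to -0.5 kcal/mol; with one molecule, translation is kept and rotation nearly so, and what changes is vibration. The class is counted over 104 steps: their median correction is -4.1 kcal/mol, and four in five of them fall between -5.5 kcal/mol and -2.4 kcal/mol; the step told here lies inside that range. On a further step of the class take 4.1 kcal/mol off the electronic barrier and keep a margin of 1.7 kcal/mol: that held in at least four of five counted steps. On this step the rule predicts 73.1 kcal/mol, the calculation finds 73.0 kcal/mol, 0.1 kcal/mol away, inside the margin.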